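`[O:7]=[C:6]([C@@H:3]1[CH2:4]c2c([O:5]1)cccc2)[NH:1][c:2]1c(ccc(c1)OC)[O:9]C`

I begin at C6-N1, the bond that turns. Here is the whole molecule: `[O:7]=[C:6]([C@@H:3]1[CH2:4]c2c([O:5]1)cccc2)[NH:1][c:2]1c(ccc(c1)OC)[O:9]C`. The motion is a rotation around the bond from carbon to nitrogen of an N-aryl amide. N1 carries three partners: the carbonyl carbon C6, the ring carbon C2, and H1. The source of coordinates and energies is OrbMol v2 (a neural network potential). C2 sits in a benzene ring, and the carbon beside it bears the methoxy oxygen O9. A second methoxy group sits farther around that ring. C6 holds O7 and C3. C3 belongs to a ring fused to another benzene, and it bonds to O5 and C4. I see oxygens on both flanks of H1.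

I write down my questions. Which group holds the side of O7 at each end? Does N1 keep its three bonds in one plane on the way? Does the carbonyl bond respond? Which oxygen does H1 face at each point? Do other bonds join the turn? How tall is the barrier?

I take the ends first. The side of O7 is held by C2 in the starting form and by H1 in the final form. I follow the angles now. The dihedral angle O7-C6-N1-H1 goes from about 180° in the starting form to 70° at the top of the barrier and to about 0° in the final form. The torsion angle O7-C6-N1-C2 goes from about 0° through -60° at the top of the barrier to about 160°. At the top of the barrier both groups on N1 lean toward O7, one on each face of the carbonyl plane.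

I go to the bond lengths. C6-N1 stands at 1.44 Å at the top of the barrier, against 1.35 Å in the starting form and 1.36 Å in the final form. The total of the bond angles around N1 reads about 340° at the top of the barrier, against 360° in the starting form and 357° in the final form. At the top of the barrier C6-O7 reads 1.20 Å; it is 1.22 Å in the starting form and 1.22 Å in the final form. C6-C3 stands at 1.52 Å at the top of the barrier, against 1.53 Å in the starting form and 1.52 Å in the final form.

I check the oxygens around H1. In the starting form H1···O5 is 2.1 Å, at the top of the barrier 3.7 Å, in the final form 3.8 Å. The distance H1···O9 passes from 2.1 Å in the starting form to 2.1 Å at the top of the barrier and to 3.3 Å in the final form.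

I look at the neighbouring bonds. C2-N1 turns as well on the way. A turn about C6-C3 comes with the motion. At the top of the barrier the torsion N1-C6-C3-C4 comes to 57°; it is about 125° in the starting form and about 125° in the final form. The potential was built to copy ωB97M-V with def2-TZVPD.

I turn to the energies. Barriers count from the starting minimum, as gas-phase electronic energy. The path crosses a barrier of 20.7 kcal/mol. The path was traced from a single starting conformer. I also note a return barrier of 15.2 kcal/mol. The end lies 5.5 kcal/mol above the start. Only one of the two paths over the top was followed.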